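Student: If I only have the drawn structures of this ring opening by water, how near can I get to the barrier and to the geometry of the saddle point?

Let us begin with what the forecaster could see, and what not. It had the drawn molecules, the list of bonds that change, the method and the medium. It had no energy, no length and no bond order from the calculation. The reaction as drawn is `C[CH:2]1NC(N)[C:7]1=O.[OH2:1]>>C[CH2:2]NC(N)[C:7](=O)[OH:1]`. To fix the names, partner A is `[OH2:1]`, which bears O1 and H1, and partner B is `C[CH:2]1NC(N)[C:7]1=O`, which bears C2 and C7. The ring of partner B has four members as drawn: C2, a nitrogen, a carbon bearing an amino group, and the carbonyl carbon C7. C2 also carries a methyl group. Four bonds are involved. C2-H1 forms, C7-O1 forms, O1-H1 breaks and C2-C7 breaks. The ring therefore opens, C7 ends up in a carboxylic acid group, and C2 becomes part of an ethyl group on nitrogen. At the saddle point the reacting atoms C2, C7, O1 and H1 close a ring of four atoms.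

From this the forecaster reasoned about the cost as follows. It thought that handing a hydrogen of water to a saturated carbon would be intrinsically expensive. It also expected four-centre additions of water across a carbon-carbon bond to demand a great deal of energy. The forecaster thought that opening the small ring would give some relief. It reasoned that the carbonyl carbon would accept the incoming oxygen readily. The neighbouring nitrogen and the methyl group were expected to help C2 only weakly. The forecaster concluded that the barrier should lie well beyond that of an ordinary hydrolysis step.

On geometry, the forecaster argued that attack of oxygen on the carbonyl carbon would be the easier component, so that the carbon-oxygen bond should already be substantially made at the saddle point. It expected the carbon-carbon bond to be stretched a long way, since it thought the hydrogen could reach C2 only then. The forecaster reasoned that the hardest event, the protonation of C2, would come with the other bonding already reorganised, and it therefore expected a transition state on the product side.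

Now to the calculated geometry, bond by bond. In the ring of partner B the optimised path starts with C2-C7 measuring 1.53 Å at the reactant end of the path. The saddle point has C2-C7 measuring 2.11 Å at the transition state. For this breaking bond, the forecast of 2.10 Å for C2-C7 came out 0.01 Å too short, which counts as a hit. The new bond to oxygen comes next: the optimised structure shows C7-O1 measuring 1.66 Å, on the way to C7-O1 measuring 1.33 Å at the product end of the path. The blind forecast of 1.65 Å for C7-O1 at the transition state came out 0.01 Å too short, which counts as a hit. The hydrogen in transit sits between its two partners, with O1-H1 measuring 1.13 Å and C2-H1 measuring 1.60 Å.

Lengths alone do not say how far each bond has come, and for that we need a convention: by bond order is meant the Wiberg bond order in the IAO basis, by charge the IAO charge. On this scale C2-C7 stands at 65% of its change in bond order at the transition state, and C7-O1 stands at 52% of its change in bond order. For the two bonds to hydrogen, O1-H1 stands at 41% of its change in bond order, and C2-H1 stands at 28% of its change in bond order. Over the whole set, on average the four forming and breaking bonds stand at 47% of their change in bond order. Regarding where the saddle point lies along the path, the blind forecast that the transition state would be late does not hold: the saddle point is central.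

That leaves the height. A word on bookkeeping beforehand: energies are given in electronic energy at B3LYP-D3(BJ)/def2-SVP in the gas phase, unless something else is named, and a barrier is counted from the separated molecules. The climb to the four-atom ring comes out as a barrier in electronic energy above the separated molecules at B3LYP-D3(BJ)/def2-SVP in the gas phase that comes to 40.5 kcal/mol. As to the energy, the blind forecast of 58.0 kcal/mol for the barrier in electronic energy above the separated molecules at B3LYP-D3(BJ)/def2-SVP in the gas phase came out 17.5 kcal/mol too high. This step's barrier is better taken from ωB97M-V/def2-TZVP, which on the same geometries gives 51.7 kcal/mol.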